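Start with the drawing of `CC[C:6]([CH2:1][O:4][CH:3]=[CH2:5])=[CH2:7]`. The ethyl group stands on C6, and C6 is bonded to two methylene carbons: C7, joined to it by a double bond, and C1, joined to it by a single bond. C1 carries the ether oxygen O4. On the far side of O4 sits a vinyl group, with C3 bonded to the oxygen and C5 as its bare methylene end. C3 bears one hydrogen, and no group other than the ethyl group is present. Counting along the chain from C7 through C6, C1, O4 and C3 to C5 gives six atoms, so the two bare methylene ends can reach each other across a ring.

What has to change for those ends to meet? C5-C7 forms and O4-C1 breaks. C3-O4 rises to a double bond and C1-C6 rises to a double bond, while C5-C3 drops to a single bond and C6-C7 drops to a single bond. The full change is `CC[C:6]([CH2:1][O:4][CH:3]=[CH2:5])=[CH2:7]>>CC[C:6](=[CH2:1])[CH2:7][CH2:5][CH:3]=[O:4]`. The product `[CH2:1]=[C:6](CC)[CH2:7][CH2:5][CH:3]=[O:4]` is an aldehyde, and the ethyl group still stands on C6.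

Where, then, is the fork? Both paths make and break the very same bonds and lead to the same product. They differ in shape: the reacting atoms form a ring of six atoms at the transition state, and that ring is a chair on one path and a boat on the other. This leaves two things open. How high does each saddle point stand above the shared reactant, and what else, if anything, tells the two saddle points apart?

The height comes next. For the energies, the level is ωB97M-V/def2-TZVP//B3LYP-D3(BJ)/def2-SVP in the gas phase and the energies are given in electronic energy, unless something else is named; a barrier is counted from the reactant at its lowest located minimum. As computed, going from the boat path to the chair path lowers the barrier in electronic energy above the reactant at its lowest located minimum at ωB97M-V/def2-TZVP//B3LYP-D3(BJ)/def2-SVP in the gas phase by 3.3 kcal/mol, from 37.4 kcal/mol to 34.1 kcal/mol. On these barriers, the chair path is favoured over the boat path, of the paths computed.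

Where on the way from reactant to product do the two saddle points stand? In the calculation, the transition state is central in both paths.

How do the bonds compare inside each saddle point? For this question, the bond orders are of Wiberg's kind, in the IAO basis and the charges are IAO charges, at B3LYP-D3(BJ)/def2-SVP. Two bonds carry the main event, the one being made and the one being lost. Which of them has come further on the chair path? The optimised structure answers: at the chair transition state, O4-C1 is further along than C5-C7. The boat path gets the same question, and at the boat transition state, O4-C1 is further along than C5-C7.

Do the two saddle points differ in their overall progress and in their charges? Set side by side, the two paths are about the same in the mean share of their change in bond order that the two forming and breaking bonds have made, the charge on O4, the charge on C1, the charge on C7 and the synchronicity, all at the transition state.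

Which charge does C5, the vinyl end of the new bond, carry at each saddle point? The calculation places -0.32 e on C5 at the chair transition state, beside -0.34 e on C5 at the boat transition state.

Does the far side of the reaction keep the two paths apart? Each path ends in the aldehyde, and the reaction energy in electronic energy between the separate, relaxed molecules of the two sides at ωB97M-V/def2-TZVP//B3LYP-D3(BJ)/def2-SVP in the gas phase on the boat path, -16.6 kcal/mol, and that on the chair path, -16.4 kcal/mol, are about the same.

The same two saddle points have a second pair of barriers, from the method that supplied the geometries: the barrier in electronic energy above the reactant at its lowest located minimum at B3LYP-D3(BJ)/def2-SVP in the gas phase on the boat path, 32.2 kcal/mol, is higher than that on the chair path, 29.2 kcal/mol.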